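Student: How high is the barrier of this step, and how far does that number differ from one level of theory to another?

Tutor: Let us begin with the drawing, before any energy: `C[N:6]([C:4]#N)/[CH:3]=[N:5]/O>>C/[N:6]=[CH:3]/[N:5](O)[C:4]#N`. Read the left side atom by atom. N6 carries a methyl group, and it also carries the cyano group through C4. Its third neighbour is C3, which bears one hydrogen. C3 is double-bonded to N5, and N5 carries a hydroxyl group. The cyano group and the hydroxyl group therefore sit on two different nitrogens, with C3 between them.

Now the right side. The methyl group is still on N6, the hydroxyl group is still on N5, and the cyano group now stands on N5 as well. Setting the two sides against each other, the new bond N5-C4 forms and N6-C4 breaks. C3-N6 rises to a double bond, and N5-C3 drops to a single bond. At the saddle point, the reacting atoms N6, C4, N5 and C3 form a ring of four atoms. That saddle point and the minima on both sides were optimised at B3LYP-D3(BJ)/def2-SVP, and every other level here is a single point on those geometries.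

Two questions are open. What does going to each other level do to the barrier? And how high is the barrier at each level? One convention comes first. Energies are given in electronic energy at B3LYP-D3(BJ)/def2-SVP in the gas phase, unless something else is named, and a barrier is counted from the minimum at the reactant end of the path.

Take the shifts level by level. Set against B3LYP-D3(BJ)/def2-SVP, M06-2X/def2-TZVP//B3LYP-D3(BJ)/def2-SVP raises the barrier, counted from the minimum at the reactant end of the path, by 2.3 kcal/mol, both in electronic energy in the gas phase. Turning to the remaining level, set against B3LYP-D3(BJ)/def2-SVP, ωB97M-V/def2-TZVP//B3LYP-D3(BJ)/def2-SVP moves the barrier, counted from the minimum at the reactant end of the path, by 0.9 kcal/mol, which counts as about the same, both in electronic energy in the gas phase.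

Now the barriers themselves. With the saddle point and the minima on both sides kept as optimised at B3LYP-D3(BJ)/def2-SVP, the barrier in electronic energy above the minimum at the reactant end of the path in the gas phase comes to 50.0 kcal/mol at B3LYP-D3(BJ)/def2-SVP, 52.3 kcal/mol at M06-2X/def2-TZVP and 50.9 kcal/mol at ωB97M-V/def2-TZVP.

You can put the same question to the two ends of the path: what separates the two minima? The level of the geometry gives a reaction energy in electronic energy between the minima at the two ends of the path at B3LYP-D3(BJ)/def2-SVP in the gas phase that comes to 9.6 kcal/mol. Next comes a reaction energy in electronic energy between the minima at the two ends of the path at M06-2X/def2-TZVP//B3LYP-D3(BJ)/def2-SVP in the gas phase that comes to 10.0 kcal/mol. The third entry is a reaction energy in electronic energy between the minima at the two ends of the path at ωB97M-V/def2-TZVP//B3LYP-D3(BJ)/def2-SVP in the gas phase that comes to 9.9 kcal/mol.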